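On seeing `C[CH2:3][C:2](=[O:1])[N-:8][N+:4](C)(C)C>>C[CH2:3][N:8]=[C:2]=[O:1].C[N:4](C)C` the forecaster thought of N8-N4 as the natural bond to leave. As drawn, from left to right, this step is a Curtius-type rearrangement of an N-acyl aminimide, the carbon group passing from the acyl carbon to nitrogen as the tertiary amine leaves. Read as drawn, N8 carries the negative formal charge and stands next to N4, which carries the positive one and three methyl groups. C2 is the carbonyl carbon with O1 on it, and it holds the ethyl group through C3. C3-N8 forms, C3-C2 breaks and N8-N4 breaks, and the amine leaves as a separate molecule.

The forecaster reasoned that a stretching N8-N4 would leave N8 short of electrons, and that N8 would then pull the ethyl group across from C2. It reasoned that a primary alkyl group should migrate through a bridge less readily than an aryl or tertiary alkyl group. The bridging C3 would have to carry some positive charge. The forecaster expected the tertiary amine to be a good leaving group because N4 already bears a positive charge in the reactant. Breaking N8-N4 should relieve charge separation and should create none. The forecaster guessed a barrier from these two points. The forecaster pictured one transition state with C3 bridging C2 and N8 and with N8-N4 partly broken. The forecaster guessed a distance for the new C3-N8 bond and a stretched distance for N8-N4. It concluded that the transition state would be central.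

Now for the calculation: how high, how long, how far along. On energies, barriers are counted from the reactant at its lowest located minimum; unless something else is named they are given in electronic energy, in the gas phase, at M06-2X/def2-TZVP//B3LYP-D3(BJ)/def2-SVP. Getting the ethyl group across and the amine out costs a 36.9 kcal/mol barrier in electronic energy above the reactant at its lowest located minimum at M06-2X/def2-TZVP//B3LYP-D3(BJ)/def2-SVP in the gas phase. The blind forecast of 31.0 kcal/mol for the barrier in electronic energy above the reactant at its lowest located minimum at M06-2X/def2-TZVP//B3LYP-D3(BJ)/def2-SVP in the gas phase came out 5.9 kcal/mol too low. Once over the top, the step ends in `CCN=C=O` and `CN(C)C`, with a -16.3 kcal/mol reaction energy in electronic energy between the separate, relaxed molecules of the two sides at M06-2X/def2-TZVP//B3LYP-D3(BJ)/def2-SVP in the gas phase.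

The geometry comes next. The new bond ends up with C3-N8 measuring 1.44 Å at the product end of the path, and the saddle point has C3-N8 measuring 2.03 Å at the transition state. The forecast of 2.05 Å for C3-N8 came out 0.02 Å too long, which counts as a hit. The leaving bond starts with N8-N4 measuring 1.47 Å at the reactant end of the path and reaches N8-N4 measuring 2.23 Å at the transition state. The forecast of 1.95 Å for N8-N4 came out 0.28 Å too short. The carbon-carbon bond that breaks runs from C3-C2 measuring 1.53 Å at the reactant end of the path to C3-C2 measuring 1.78 Å at the transition state.

Turning to how far each bond has come, by bond order is meant the Wiberg bond order in the IAO basis, by charge the IAO charge, at B3LYP-D3(BJ)/def2-SVP. The three bonds that form and break show a C3-N8 bond order of 0.33 at the transition state, a C3-C2 bond order of 0.50 and an N8-N4 bond order of 0.23. Around C2 the structure has a C2-N8 bond order of 1.74 and a C2-O1 bond order of 1.67. On N8 the calculation has a charge of -0.47 e on N8 at the reactant end of the path and a charge of -0.32 e on N8 at the transition state. For N4 the same two points give a charge of 0.17 e on N4 at the reactant end of the path and a charge of -0.12 e on N4 at the transition state. Converted to progress, C3-N8 has made 33% of its change in bond order, and C3-C2 has made 48% of its change in bond order. N8-N4 has made 76% of its change in bond order. On average the three forming and breaking bonds stand at 52% of their change in bond order. N8-N4 is further along than C3-N8 at the transition state. Across the three bonds the calculation has a synchronicity of 0.77 at the transition state. Along the path the bonds change in one stage. The blind forecast that the transition state would be central holds: the transition state is central.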